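In `C[CH2:8][OH:6].COCC(C)(C)[CH:1]=[O:2]>>C[CH:8]=[O:6].COCC(C)(C)[CH2:1][OH:2]` two bonds form, H8-C1 and H6-O2, and two break, H8-C8 and O6-H6. The alcohol `C[CH2:8][OH:6]` holds H8 on C8 and H6 on O6. The aldehyde `COCC(C)(C)[CH:1]=[O:2]` offers C1 and O2 as its carbonyl carbon and oxygen, and C1 stands next to a carbon with two methyl groups and a methoxymethyl group. H8 passes from C8 to C1, H6 passes from O6 to O2, C8-O6 rises to a double bond in `CC=O`, and C1-O2 drops to a single bond in `COCC(C)(C)CO`. The step drawn here, read from left to right, is an uncatalysed transfer of two hydrogens from an alcohol to a carbonyl group.

The saddle point and the minima on both sides were optimised at B3LYP-D3(BJ)/def2-SVP in the gas phase, and every other level in this discussion is a single point on those geometries. How high is the saddle point at the geometry's own level? What do the other levels give for the same structures, and how far from the first number do they stand? What follows concerns this one saddle point, and it carries no ranking of the levels.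

Unless something else is named, barriers are counted from the separated molecules and given in electronic energy, in the gas phase, at B3LYP-D3(BJ)/def2-SVP. The calculation finds a 16.0 kcal/mol barrier above the separated molecules, in electronic energy at B3LYP-D3(BJ)/def2-SVP in the gas phase. The first single point differs from the geometry's level by the dispersion term alone. There the saddle point carries a 22.6 kcal/mol barrier above the separated molecules, in electronic energy at B3LYP/def2-SVP//B3LYP-D3(BJ)/def2-SVP in the gas phase. The second single point has another functional and another basis set. Here the step has an 18.8 kcal/mol barrier above the separated molecules, in electronic energy at PBE0-D3(BJ)/def2-TZVP//B3LYP-D3(BJ)/def2-SVP in the gas phase. The third single point again brings a functional and a basis set of its own. It gives the step a 24.4 kcal/mol barrier above the separated molecules, in electronic energy at ωB97X-D/6-311+G(d,p)//B3LYP-D3(BJ)/def2-SVP in the gas phase.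

The two sides of the step can also be set against each other on the same geometries, in the same order of levels. For the step as a whole there is a -4.0 kcal/mol reaction energy between the separate, relaxed molecules of the two sides, in electronic energy at B3LYP-D3(BJ)/def2-SVP in the gas phase. The first single point has a -3.2 kcal/mol reaction energy between the separate, relaxed molecules of the two sides, in electronic energy at B3LYP/def2-SVP//B3LYP-D3(BJ)/def2-SVP in the gas phase. The second has a -2.7 kcal/mol reaction energy between the separate, relaxed molecules of the two sides, in electronic energy at PBE0-D3(BJ)/def2-TZVP//B3LYP-D3(BJ)/def2-SVP in the gas phase. The third has a -3.1 kcal/mol reaction energy between the separate, relaxed molecules of the two sides, in electronic energy at ωB97X-D/6-311+G(d,p)//B3LYP-D3(BJ)/def2-SVP in the gas phase.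

How far, then, does each barrier stand from the one at the geometry's own level? The dispersion term comes up for the first single point: at B3LYP-D3(BJ)/def2-SVP, in electronic energy, the D3(BJ) dispersion term lowers the barrier, counted from the separated molecules, by 6.6 kcal/mol. For the second single point, from B3LYP-D3(BJ)/def2-SVP to PBE0-D3(BJ)/def2-TZVP//B3LYP-D3(BJ)/def2-SVP the barrier, counted from the separated molecules, rises by 2.8 kcal/mol; both barriers are in electronic energy in the gas phase. For the third, from B3LYP-D3(BJ)/def2-SVP to ωB97X-D/6-311+G(d,p)//B3LYP-D3(BJ)/def2-SVP the barrier, counted from the separated molecules, rises by 8.4 kcal/mol; both barriers are in electronic energy in the gas phase.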